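In `N#C[C:4](=[CH2:1])[CH-:5][N+:9]#[C:6]C1CCCC1>>N#C[C:4]1=[CH:5][N:9]=[C:6](C2CCCC2)[CH2:1]1`, C4 carries a cyano group and is doubly bonded to the methylene end C1, while C6 carries a cyclopentyl ring. The step drawn here, read from left to right, is a 1,5-electrocyclisation of a C-vinyl nitrile ylide.

In the reactant, the reacting unit is an open chain with formal charges on two neighbouring atoms. C5, which bears one hydrogen, is the negative carbon and is singly bonded to C4. N9 is the positive nitrogen, bonded to C5 on one side and triply bonded to C6 on the other. The product is a neutral ring of five atoms: C1, C4, C5, N9 and C6.

C6-C1 is the one new bond, and it closes that ring. None of the bonds drawn in the reactant is gone outright. C4-C1 drops to a single bond, and C5-C4 rises to a double bond. C6-N9, triple in the reactant, is a double bond in the product. On the product side, C1 is a ring methylene lying between C4 and C6. C6 is bonded to N9, C1 and the cyclopentyl ring, and it bears no hydrogen. C4, with its cyano group, is one end of the ring's carbon-carbon double bond, and C5 is the other.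

Electronic energies in the gas phase are used throughout; one set of geometries, optimised at B3LYP-D3(BJ)/def2-SVP, serves both levels; each reaction energy is taken between the reactant and the product, each at its lowest located minimum. This step's reaction energy reads -47.6 kcal/mol at M06-2X/def2-TZVP and -51.5 kcal/mol at ωB97M-V/def2-TZVP: the reaction energy shifts by -3.9 kcal/mol. For this class (145 counted steps), the median shift is -3.9 kcal/mol, with eight of ten between -4.3 kcal/mol and -3.1 kcal/mol; this step, one of those counted, lies inside that span. With a further step of this class in hand, take 3.9 kcal/mol off the value at M06-2X/def2-TZVP, and the result estimates that step's reaction energy at ωB97M-V/def2-TZVP, give or take 0.8 kcal/mol, as far as that span reaches from the median; the margin is on the shift between the two levels alone, not on how accurate either level is. Worked on this step, -47.6 kcal/mol less 3.9 kcal/mol makes -51.5 kcal/mol: the value at ωB97M-V/def2-TZVP, to the tenth; if the 3.9 kcal/mol is left out, the gap comes to 3.9 kcal/mol.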